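`COC(OC)/[CH:9]=[CH:5]/[O:7][CH2:4]/[CH:8]=[CH:6]/C`

Student: When somebody quotes "the barrier" of this rearrangement, which number do they mean?

Tutor: Begin with the ring of six reacting atoms: C9, C5, O7, C4, C8 and C6. In `COC(OC)/[CH:9]=[CH:5]/[O:7][CH2:4]/[CH:8]=[CH:6]/C` the chain runs from C9 through C5 and O7 to C4, then on to C8 and C6. C9-C6 forms and closes the ring, while O7-C4 breaks on the opposite side. C5-O7 rises to a double bond and C4-C8 rises to a double bond; C9-C5 drops to a single bond and C8-C6 drops to a single bond. The outcome is the aldehyde `COC(OC)[C@H:9]([C@H:6](C)[CH:8]=[CH2:4])[CH:5]=[O:7]`. At the saddle point the ring of six atoms has the boat shape.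

How high is that saddle point, and how does the answer depend on the way it is counted? A convention comes before any energy: the level is ωB97M-V/def2-TZVP//B3LYP-D3(BJ)/def2-SVP in the gas phase and the energies are given in electronic energy, unless something else is named; a barrier is counted from the reactant at its lowest located minimum. Under that convention the calculation gives a barrier of 35.1 kcal/mol in electronic energy above the reactant at its lowest located minimum at ωB97M-V/def2-TZVP//B3LYP-D3(BJ)/def2-SVP in the gas phase.

Now the kind of energy is changed. With the vibrational ground level included, the same saddle point shows a barrier of 33.4 kcal/mol in electronic energy with zero-point energy above the reactant at its lowest located minimum at ωB97M-V/def2-TZVP//B3LYP-D3(BJ)/def2-SVP in the gas phase. The thermal terms come next, and the result is a barrier of 33.0 kcal/mol in enthalpy above the reactant at its lowest located minimum at ωB97M-V/def2-TZVP//B3LYP-D3(BJ)/def2-SVP in the gas phase. The free energy of activation is the difference in free energy between the saddle point and the reactant, with thermal and entropic terms counted on both sides. For this step it comes out as a barrier of 34.7 kcal/mol in free energy (harmonic, 1 atm) above the reactant at its lowest located minimum at ωB97M-V/def2-TZVP//B3LYP-D3(BJ)/def2-SVP in the gas phase. What does another treatment of the soft vibrations do? It leads to a barrier of 34.2 kcal/mol in free energy (low modes after Grimme, 1 atm) above the reactant at its lowest located minimum at ωB97M-V/def2-TZVP//B3LYP-D3(BJ)/def2-SVP in the gas phase. With the other standard state, the harmonic value is a barrier of 34.7 kcal/mol in free energy (harmonic, 1 M) above the reactant at its lowest located minimum at ωB97M-V/def2-TZVP//B3LYP-D3(BJ)/def2-SVP in the gas phase.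

Next keep the geometries and vary the level. Set side by side, the barrier in electronic energy above the reactant at its lowest located minimum in the gas phase, always with the saddle point and the minima on both sides as optimised at B3LYP-D3(BJ)/def2-SVP, comes to 28.4 kcal/mol at B3LYP-D3(BJ)/def2-SVP, 35.7 kcal/mol at M06-2X/6-311+G(d,p), 37.3 kcal/mol at M06-2X/6-31G(d), 35.9 kcal/mol at ωB97X-D/def2-SVP and 35.1 kcal/mol at ωB97M-V/def2-TZVP. Against the level of the geometry itself, in electronic energy in the gas phase, the change from B3LYP-D3(BJ)/def2-SVP to M06-2X/6-311+G(d,p)//B3LYP-D3(BJ)/def2-SVP raises the barrier, counted from the reactant at its lowest located minimum, by 7.3 kcal/mol. With the other basis set, in electronic energy in the gas phase, the change from B3LYP-D3(BJ)/def2-SVP to M06-2X/6-31G(d)//B3LYP-D3(BJ)/def2-SVP raises the barrier, counted from the reactant at its lowest located minimum, by 8.9 kcal/mol. Likewise, in electronic energy in the gas phase, the change from B3LYP-D3(BJ)/def2-SVP to ωB97X-D/def2-SVP//B3LYP-D3(BJ)/def2-SVP raises the barrier, counted from the reactant at its lowest located minimum, by 7.5 kcal/mol.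

What does a surrounding medium do to the number? For acetonitrile, going from the gas phase to a conductor-like polarizable continuum model of acetonitrile at B3LYP-D3(BJ)/def2-SVP, in electronic energy, lowers the barrier, counted from the reactant at its lowest located minimum, by 1.5 kcal/mol, whereas going from the gas phase to the SMD (solvation model based on density) continuum model of acetonitrile at B3LYP-D3(BJ)/def2-SVP, in electronic energy, moves the barrier, counted from the reactant at its lowest located minimum, by 1.0 kcal/mol, which counts as about the same. For toluene, going from the gas phase to a conductor-like polarizable continuum model of toluene at B3LYP-D3(BJ)/def2-SVP, in electronic energy, moves the barrier, counted from the reactant at its lowest located minimum, by 0.8 kcal/mol, which counts as about the same, and going from the gas phase to the SMD (solvation model based on density) continuum model of toluene at B3LYP-D3(BJ)/def2-SVP, in electronic energy, moves the barrier, counted from the reactant at its lowest located minimum, by 0.4 kcal/mol, which counts as about the same.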